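The chlorophenyl ring of `Clc1ccc([C:2]#[N+:7][S-:3])cc1` stands on C2, and C2 is triple-bonded to N7, which carries the terminal sulfur S3. Formally N7 bears the positive charge and S3 the negative one. The partner `CC(C)(C)[C:4]#[CH:6]` has a tert-butyl group on C4 and a single hydrogen on C6, with a triple bond between these two carbons. Both molecules thus have two different reacting ends, so two pairings are possible.

On the substituted carbon at carbon path, C2-C4 and S3-C6 form, and the ring closes to `CC(C)(C)[c:4]1[cH:6][s:3][n:7][c:2]1-c1ccc(Cl)cc1`. On the substituted carbon at sulfur path, C2-C6 and S3-C4 form, and the ring closes to `CC(C)(C)[c:4]1[cH:6][c:2](-c2ccc(Cl)cc2)[n:7][s:3]1`. Both products have a five-membered ring with sulfur and nitrogen as neighbours. The tert-butyl group stands beside the aryl-bearing carbon in one product and beside sulfur in the other. On both paths the triple bonds C2-N7 and C4-C6 of the starting structures become ring bonds.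

The forecaster reasoned that the orbitals alone would match S3 with C6. It reasoned that the carbon-carbon bond would form ahead of the carbon-sulfur bond. A tert-butyl group on the carbon meeting C2 should then be forced against the chlorophenyl ring in the tighter forming bond. That group should stay clear of the ring on the long, soft bond to sulfur, and the small C6 would make the carbon-carbon bond. Sulfur was thought to tolerate the large neighbour well. The forecaster judged that these effects would outweigh the orbital preference, and it expected that the path joining C2 to C6 and S3 to C4 would have the lower barrier. The forecaster expected that the gap would stay moderate, since the orbital factor should partly pull the other way.

What follows is electronic energy at ωB97M-V/def2-TZVP on geometries from B3LYP-D3(BJ)/def2-SVP in the gas phase wherever nothing else is named, with each barrier counted from the separated molecules. On the order of the two barriers, the blind forecast that the substituted carbon at sulfur path would have the lower barrier holds: the barrier in electronic energy above the separated molecules at ωB97M-V/def2-TZVP//B3LYP-D3(BJ)/def2-SVP in the gas phase on the substituted carbon at sulfur path, 11.2 kcal/mol, is lower than that on the substituted carbon at carbon path, 15.8 kcal/mol. As to its size, the blind forecast of 2.5 kcal/mol for the gap by which the substituted carbon at sulfur path would lie below the other, both barriers taken in electronic energy above the separated molecules at ωB97M-V/def2-TZVP//B3LYP-D3(BJ)/def2-SVP in the gas phase, came out 2.1 kcal/mol too small.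

Two terms come in for the transition states: by bond order is meant the Wiberg bond order in the IAO basis, by charge the IAO charge, at B3LYP-D3(BJ)/def2-SVP. As for the place of the saddle points on the way to the products, the transition state is early in both paths. The two paths are about the same in the mean share of their change in bond order that the two forming bonds have made and the synchronicity, all at the transition state. Turning to the pair of new bonds, at the transition state of the substituted carbon at carbon path, S3-C6 and C2-C4 are about equally far along.

Set side by side, the substituted carbon at sulfur path is favoured over the substituted carbon at carbon path, of the paths computed. In numbers, the barrier in electronic energy above the separated molecules at ωB97M-V/def2-TZVP//B3LYP-D3(BJ)/def2-SVP in the gas phase of the substituted carbon at carbon path lies 4.6 kcal/mol above that of the substituted carbon at sulfur path. Each path ends in its own ring product, and the reaction energy in electronic energy between the separate, relaxed molecules of the two sides at ωB97M-V/def2-TZVP//B3LYP-D3(BJ)/def2-SVP in the gas phase on the substituted carbon at carbon path, -81.7 kcal/mol, is higher than that on the substituted carbon at sulfur path, -87.1 kcal/mol. A second pair of barriers comes with the geometries themselves: the barrier in electronic energy above the separated molecules at B3LYP-D3(BJ)/def2-SVP in the gas phase on the substituted carbon at sulfur path, 6.4 kcal/mol, is lower than that on the substituted carbon at carbon path, 12.3 kcal/mol.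

The charges at the saddle points can now be taken atom by atom. At the aryl-bearing carbon, the charge on C2 at the transition state of the substituted carbon at carbon path, 0.09 e, is more negative than that at the transition state of the substituted carbon at sulfur path, 0.12 e. The alkyne carbons carry -0.09 e on C4 at the transition state of the substituted carbon at carbon path and -0.23 e on C6. On the other path, C4 and C6 carry 0.00 e on C4 at the transition state of the substituted carbon at sulfur path and -0.27 e on C6. At sulfur, the charge on S3 at the transition state of the substituted carbon at sulfur path, 0.00 e, is more negative than that at the transition state of the substituted carbon at carbon path, 0.08 e.

Does the barrier go along with the charge on S3 at the transition state?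

In this pair the lower barrier in electronic energy above the separated molecules at ωB97M-V/def2-TZVP//B3LYP-D3(BJ)/def2-SVP in the gas phase goes with the less positive charge on S3 at the transition state.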